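Start with what sits on the reacting atoms in `O=C1CC[N+:4](=[CH2:7])[N-:8]1.C[C:1](C)=[CH2:5]>>C[C:1]1(C)[N:8]2C(=O)CC[N:4]2[CH2:7][CH2:5]1`. In the five-membered ring of the left-hand molecule, N4 carries the positive charge and a double bond to the methylene carbon C7, while N8 carries the negative charge and stands next to the carbonyl carbon. In the alkene, C1 carries two methyl groups and C5 is a plain methylene end. So the new bond C7-C5 joins two methylene carbons, and the new bond N8-C1 puts the ring nitrogen on the carbon with the two methyl groups. C7-N4 drops to a single bond and C5-C1 drops to a single bond. The product holds two five-membered rings that share the nitrogen-nitrogen bond.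

As drawn, from left to right, this step is a 1,3-dipolar cycloaddition of an azomethine imine to an alkene.

The structures on both sides and the saddle point between them were optimised at B3LYP-D3(BJ)/def2-SVP, and each other level below is a single point on those geometries. How high is the saddle point above the starting molecules? How much energy comes out on going to the product? And how far do those two numbers differ from level to level?

Unless something else is named, barriers are counted from the separated molecules and given in electronic energy, in the gas phase, at B3LYP-D3(BJ)/def2-SVP. For the climb to the saddle point, the calculation finds a 3.1 kcal/mol barrier at B3LYP-D3(BJ)/def2-SVP in the gas phase, in electronic energy, above the separated molecules. The step as a whole comes with a reaction energy of -44.2 kcal/mol at B3LYP-D3(BJ)/def2-SVP in the gas phase, in electronic energy, between the separate, relaxed molecules of the two sides.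

The next three single points share a functional and take one basis set after another. The first of them gives a 5.1 kcal/mol barrier at M06-2X/6-31G(d)//B3LYP-D3(BJ)/def2-SVP in the gas phase, in electronic energy, above the separated molecules. Its figure for the whole step is a reaction energy of -50.4 kcal/mol at M06-2X/6-31G(d)//B3LYP-D3(BJ)/def2-SVP in the gas phase, in electronic energy, between the separate, relaxed molecules of the two sides. Set against B3LYP-D3(BJ)/def2-SVP, M06-2X/6-31G(d)//B3LYP-D3(BJ)/def2-SVP raises the barrier, counted from the separated molecules, by 2.0 kcal/mol; both barriers are in electronic energy in the gas phase.

The second single point has a 6.9 kcal/mol barrier at M06-2X/6-311+G(d,p)//B3LYP-D3(BJ)/def2-SVP in the gas phase, in electronic energy, above the separated molecules. For the whole step it has a reaction energy of -46.5 kcal/mol at M06-2X/6-311+G(d,p)//B3LYP-D3(BJ)/def2-SVP in the gas phase, in electronic energy, between the separate, relaxed molecules of the two sides. Set against B3LYP-D3(BJ)/def2-SVP, M06-2X/6-311+G(d,p)//B3LYP-D3(BJ)/def2-SVP raises the barrier, counted from the separated molecules, by 3.8 kcal/mol; both barriers are in electronic energy in the gas phase.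

The last of the three returns a 9.6 kcal/mol barrier at M06-2X/def2-TZVP//B3LYP-D3(BJ)/def2-SVP in the gas phase, in electronic energy, above the separated molecules. Going on to the product, it has a reaction energy of -43.4 kcal/mol at M06-2X/def2-TZVP//B3LYP-D3(BJ)/def2-SVP in the gas phase, in electronic energy, between the separate, relaxed molecules of the two sides. Set against B3LYP-D3(BJ)/def2-SVP, M06-2X/def2-TZVP//B3LYP-D3(BJ)/def2-SVP raises the barrier, counted from the separated molecules, by 6.5 kcal/mol; both barriers are in electronic energy in the gas phase.

A further functional remains, paired with the basis set of the geometry's own level. This single point returns a 5.1 kcal/mol barrier at ωB97X-D/def2-SVP//B3LYP-D3(BJ)/def2-SVP in the gas phase, in electronic energy, above the separated molecules. For the whole step it gives a reaction energy of -53.4 kcal/mol at ωB97X-D/def2-SVP//B3LYP-D3(BJ)/def2-SVP in the gas phase, in electronic energy, between the separate, relaxed molecules of the two sides. Set against B3LYP-D3(BJ)/def2-SVP, ωB97X-D/def2-SVP//B3LYP-D3(BJ)/def2-SVP raises the barrier, counted from the separated molecules, by 2.0 kcal/mol; both barriers are in electronic energy in the gas phase.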